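Read as drawn, the two reactions differ at one position. The diene `[CH2:9]=[CH:6]/[CH:2]=[CH:8]\Cl` carries a chlorine on its terminal carbon C8, the diene `[CH2:9]=[CH:6]/[CH:2]=[CH:8]\OC` carries a methoxy group on that same carbon, and both meet the same partner, `N#C/[CH:5]=[CH:3]/Cl`, whose alkene carbons bear a chlorine on C3 and a cyano group on C5. The other diene terminus, C9, is an unsubstituted methylene end. Two new bonds form, C9-C5 and C8-C3, while C6-C2 rises to a double bond and C9-C6, C2-C8 and C5-C3 drop to single bonds. The varied group thus stands directly on an atom that gains a bond.

From the structures alone, the forecaster reasoned that the methoxy group would be a strong donor through its lone pair. It reasoned that this donation would raise the diene's highest occupied orbital and would concentrate coefficient at the C9 end that would meet C5. The forecaster mistook C5 for the most electron-poor carbon of the partner, though the cyano group makes the far carbon, C3, the electron-poor end of that alkene. The forecaster thought that chlorine would be a much weaker donor, with its inductive withdrawal largely cancelling its lone-pair donation. The forecaster assumed that any penalty from the size of the group on C8 would be shared and should largely cancel. The forecaster concluded that the methoxy member would have the lower barrier and it guessed a figure for the gap.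

Energies are given in electronic energy at ωB97M-V/def2-TZVP//B3LYP-D3(BJ)/def2-SVP in the gas phase, unless something else is named, and a barrier is counted from the separated molecules. The blind forecast that the methoxy member would have the lower barrier holds: the barrier in electronic energy above the separated molecules at ωB97M-V/def2-TZVP//B3LYP-D3(BJ)/def2-SVP in the gas phase for the methoxy member, 21.1 kcal/mol, is lower than that for the chloro member, 25.6 kcal/mol. On the size of the gap, the blind forecast of 4.0 kcal/mol for the gap by which the methoxy member would lie below the other, both barriers taken in electronic energy above the separated molecules at ωB97M-V/def2-TZVP//B3LYP-D3(BJ)/def2-SVP in the gas phase, came out 0.5 kcal/mol too small, which counts as a hit. Set side by side, the barrier in electronic energy above the separated molecules at ωB97M-V/def2-TZVP//B3LYP-D3(BJ)/def2-SVP in the gas phase of the chloro member lies 4.5 kcal/mol above that of the methoxy member. For comparison, the barrier in electronic energy above the separated molecules at B3LYP-D3(BJ)/def2-SVP in the gas phase for the methoxy member, 14.7 kcal/mol, is lower than that for the chloro member, 18.5 kcal/mol.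

The group that varies stands on C8, and the bond forming there is C8-C3. Bond orders are Wiberg bond orders in the IAO basis, at B3LYP-D3(BJ)/def2-SVP. The two members are about the same in the C8-C3 distance, the share of its change in bond order that C9-C5 has made and the share of its change in bond order that C8-C3 has made, all at the transition state. Of the two forming bonds in each optimised structure, C8-C3 at the transition state of the chloro member, 2.16 Å, is shorter than C9-C5, 2.38 Å, and C8-C3 at the transition state of the methoxy member, 2.17 Å, is shorter than C9-C5, 2.30 Å. The other new bond is C9-C5, at the methylene end of the diene. C9-C5 at the transition state of the chloro member, 2.38 Å, is longer than that bond at the transition state of the methoxy member, 2.30 Å. The transition state is early in both members.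

The step closes the six-membered ring of `N#C[C@@H]1CC=C[C@H](Cl)[C@H]1Cl` in the chloro member and of `CO[C@H]1C=CC[C@@H](C#N)[C@@H]1Cl` in the methoxy member. For these products, the reaction energy in electronic energy between the separate, relaxed molecules of the two sides at ωB97M-V/def2-TZVP//B3LYP-D3(BJ)/def2-SVP in the gas phase for the methoxy member, -44.1 kcal/mol, is higher than that for the chloro member, -46.1 kcal/mol.

Does the C9-C5 distance at the transition state go along with the barrier here?

In this pair the lower barrier in electronic energy above the separated molecules at ωB97M-V/def2-TZVP//B3LYP-D3(BJ)/def2-SVP in the gas phase goes with the shorter C9-C5 distance at the transition state.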